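Reading `O=C(C(F)(F)F)[C:8]#[N+:1][S-:5].C/[N:4]=[CH:2]/CC(F)(F)F>>C[N:4]1[S:5][N:1]=[C:8](C(=O)C(F)(F)F)[C@@H:2]1CC(F)(F)F` from left to right, two bonds have to be made, C8-C2 and S5-N4. C8 is the carbon of the left partner that carries the trifluoroacetyl group, and S5 is the terminal sulfur on N1. C2 is the imine carbon bearing the trifluoroethyl group, and N4 is the imine nitrogen bearing a methyl group. Nothing is drawn as breaking outright. C2-N4 drops to a single bond, and C8-N1, drawn as a triple bond on the left, stands as a double bond on the right. The formal charges on N1 and S5 are gone in the product, a five-membered ring of N4, S5, N1, C8 and C2.

The step drawn here, read from left to right, is a 1,3-dipolar cycloaddition of a nitrile sulfide to an imine. This way round is computed here as a rival to the other one; whether partners of these two kinds take it in an experiment is not said here.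

The saddle point and the minima on both sides were optimised at B3LYP-D3(BJ)/def2-SVP in the gas phase, and every other level here is a single point on those geometries. How high is the barrier at this saddle point, what separates the two sides in energy, and how far do these numbers differ from level to level?

What follows is electronic energy at B3LYP-D3(BJ)/def2-SVP in the gas phase wherever nothing else is named, with each barrier counted from the separated molecules. For the saddle point, the calculation finds a barrier in electronic energy above the separated molecules at B3LYP-D3(BJ)/def2-SVP in the gas phase that comes to 7.3 kcal/mol. The single point with another basis set yields a barrier in electronic energy above the separated molecules at B3LYP-D3(BJ)/def2-TZVP//B3LYP-D3(BJ)/def2-SVP in the gas phase that comes to 10.4 kcal/mol. The single point with another functional brings a barrier in electronic energy above the separated molecules at PBE0-D3(BJ)/def2-SVP//B3LYP-D3(BJ)/def2-SVP in the gas phase that comes to 6.5 kcal/mol.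

Now the two ends of the step, the separated reactants and the relaxed product. The geometry's own level places between them a reaction energy in electronic energy between the separate, relaxed molecules of the two sides at B3LYP-D3(BJ)/def2-SVP in the gas phase that comes to -34.5 kcal/mol. With the other basis set, the calculation arrives at a reaction energy in electronic energy between the separate, relaxed molecules of the two sides at B3LYP-D3(BJ)/def2-TZVP//B3LYP-D3(BJ)/def2-SVP in the gas phase that comes to -32.1 kcal/mol. With the other functional, the two ends stand apart by a reaction energy in electronic energy between the separate, relaxed molecules of the two sides at PBE0-D3(BJ)/def2-SVP//B3LYP-D3(BJ)/def2-SVP in the gas phase that comes to -43.3 kcal/mol.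

Each single point can now be set beside the barrier at the level of the geometry, in the same order as before. For the basis set, set against B3LYP-D3(BJ)/def2-SVP, B3LYP-D3(BJ)/def2-TZVP//B3LYP-D3(BJ)/def2-SVP raises the barrier, counted from the separated molecules, by 3.1 kcal/mol, both in electronic energy in the gas phase. For the functional, set against B3LYP-D3(BJ)/def2-SVP, PBE0-D3(BJ)/def2-SVP//B3LYP-D3(BJ)/def2-SVP moves the barrier, counted from the separated molecules, by 0.8 kcal/mol, which counts as about the same, both in electronic energy in the gas phase. Outside that comparison, ωB97M-V/def2-TZVP, which benchmarks usually find more accurate, gives this step a reaction energy of -45.2 kcal/mol on the same geometries. ωB97M-V/def2-TZVP also gives this step a barrier of 12.2 kcal/mol, though there it is not clearly the better level.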